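`CC/[CH:3]=[N+:9](/C)[O-:7].CO[C:8](C)=[CH2:4]`

Let us start with what is on the board. C3 carries an ethyl group and one hydrogen and is double-bonded to N9. N9 carries a methyl group and O7, with a formal positive charge on N9 and a formal negative charge on O7. In the other partner, C4 is a bare methylene end, double-bonded to C8, and C8 carries a methyl group and a methoxy group. The step we are drawing is `CC/[CH:3]=[N+:9](/C)[O-:7].CO[C:8](C)=[CH2:4]>>CC[C@H:3]1[N:9](C)[O:7][C@:8](C)(OC)[CH2:4]1`. The step drawn here, read from left to right, is a 1,3-dipolar cycloaddition of a nitrone to an alkene. Two bonds form, C3-C4 and O7-C8, and they close a five-membered ring of C3, C4, C8, O7 and N9.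

From these structures one would expect the methoxy group to push electron density onto C4. That end should then attack C3, and O7 should close onto C8. The forecaster reasoned that this pairing of ends would ease the barrier. The quaternary centre forming at C8 should add some cost. Two sigma bonds should replace two pi bonds, and the forecaster expected a strongly exothermic step.

How high is the climb, then? Unless something else is named, barriers are counted from the separated molecules and given in electronic energy, in the gas phase, at ωB97M-V/def2-TZVP//B3LYP-D3(BJ)/def2-SVP. The calculation gives a barrier of 15.4 kcal/mol above the separated molecules, in electronic energy at ωB97M-V/def2-TZVP//B3LYP-D3(BJ)/def2-SVP in the gas phase. The blind forecast of 14.0 kcal/mol for the barrier in electronic energy above the separated molecules at ωB97M-V/def2-TZVP//B3LYP-D3(BJ)/def2-SVP in the gas phase turned out 1.4 kcal/mol too low, which counts as a hit.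

That is the bare electronic number, so let us walk through the kinds of energy one at a time. Zero-point energy is the vibrational energy a molecule keeps even at absolute zero. With that term included, we have a barrier of 16.6 kcal/mol above the separated molecules, in electronic energy with zero-point energy at ωB97M-V/def2-TZVP//B3LYP-D3(BJ)/def2-SVP in the gas phase. Enthalpy brings us to a barrier of 16.0 kcal/mol above the separated molecules, in enthalpy at ωB97M-V/def2-TZVP//B3LYP-D3(BJ)/def2-SVP in the gas phase. The next stop is a barrier of 29.9 kcal/mol above the separated molecules, in free energy (harmonic, 1 atm) at ωB97M-V/def2-TZVP//B3LYP-D3(BJ)/def2-SVP in the gas phase. Treating the low modes separately, we write a barrier of 30.3 kcal/mol above the separated molecules, in free energy (low modes after Grimme, 1 atm) at ωB97M-V/def2-TZVP//B3LYP-D3(BJ)/def2-SVP in the gas phase. Changing the standard state, we reach a barrier of 28.0 kcal/mol above the separated molecules, in free energy (harmonic, 1 M) at ωB97M-V/def2-TZVP//B3LYP-D3(BJ)/def2-SVP in the gas phase. With both changes made, the board shows a barrier of 28.4 kcal/mol above the separated molecules, in free energy (low modes after Grimme, 1 M) at ωB97M-V/def2-TZVP//B3LYP-D3(BJ)/def2-SVP in the gas phase.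

Now the starting point of the count. The two partners can also sit together as a complex, and that minimum is a zero of its own. From there the calculation has a barrier of 18.9 kcal/mol above the complex of the two partners, in electronic energy at ωB97M-V/def2-TZVP//B3LYP-D3(BJ)/def2-SVP in the gas phase. Its counterpart on the same zero is a barrier of 21.9 kcal/mol above the complex of the two partners, in free energy (harmonic, 1 atm) at ωB97M-V/def2-TZVP//B3LYP-D3(BJ)/def2-SVP in the gas phase. Counted from the complex of the two partners the barrier in electronic energy at B3LYP-D3(BJ)/def2-SVP in the gas phase is 6.8 kcal/mol higher than counted from the separated molecules. The depth of the complex is no sharp number here: in a double-zeta basis close partners borrow each other's basis functions, and that lowers both the complex and the transition state by a few kcal/mol against the separated molecules.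

Where does the step lead? The path ends with a reaction energy that comes to -32.0 kcal/mol between the minima at the two ends of the path, in electronic energy at ωB97M-V/def2-TZVP//B3LYP-D3(BJ)/def2-SVP in the gas phase. The two sides taken apart show a reaction energy that comes to -35.5 kcal/mol between the separate, relaxed molecules of the two sides, in electronic energy at ωB97M-V/def2-TZVP//B3LYP-D3(BJ)/def2-SVP in the gas phase. On the overall energy change, the blind forecast of -30.0 kcal/mol for the reaction energy in electronic energy between the separate, relaxed molecules of the two sides at ωB97M-V/def2-TZVP//B3LYP-D3(BJ)/def2-SVP in the gas phase turned out 5.5 kcal/mol too high.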